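A: Take the five-membered ring of `CC(=O)[C:7]1=[C:4](C(F)(F)F)[N:1](C)[C:3](=[O:6])[C:5]1=O`. N1 carries a methyl group, C4 carries the trifluoromethyl group and C7 carries an acetyl group. C3 and C5 are neighbouring ring carbons, each with a carbonyl oxygen, and the oxygen on C3 is O6.

B: C3 sits between N1 and C5. What becomes of it?

A: The step as drawn is `CC(=O)[C:7]1=[C:4](C(F)(F)F)[N:1](C)[C:3](=[O:6])[C:5]1=O>>CC(=O)[C:7](/[C:4](C(F)(F)F)=[N:1]/C)=[C:5]=O.[C-:3]#[O+:6]`.

A: As drawn, from left to right, this step is a loss of carbon monoxide from a pyrrole-2,3-dione to an imidoylketene.

B: Which bonds change in the drawing?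

A: Two bonds break, N1-C3 and C3-C5, and C3 leaves with O6 as carbon monoxide. In the same step N1-C4 rises to a double bond, C5-C7 rises to a double bond, C3-O6 rises to a triple bond and C7-C4 drops to a single bond. The open chain left behind, `C/[N:1]=[C:4](/[C:7](=[C:5]=O)C(C)=O)C(F)(F)F`, keeps the methyl group on N1, the trifluoromethyl group on C4 and the acetyl group on C7, and C5 keeps its oxygen.

B: Then three things are open. How high is the saddle point, what is the reaction energy, and how far do those numbers differ from level to level?

A: The saddle point and the minima on both sides were optimised at B3LYP-D3(BJ)/def2-SVP, and each other level is a single-point energy on those geometries. The setting, unless another is named: electronic energy, B3LYP-D3(BJ)/def2-SVP, the gas phase, with a barrier measured from the minimum at the reactant end of the path. For the ring opening with its loss of carbon monoxide, the calculation finds a 43.7 kcal/mol barrier above the minimum at the reactant end of the path, in electronic energy at B3LYP-D3(BJ)/def2-SVP in the gas phase. Its figure for the whole step is a 33.1 kcal/mol reaction energy between the minima at the two ends of the path, in electronic energy at B3LYP-D3(BJ)/def2-SVP in the gas phase.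

B: Take ωB97X-D/def2-SVP next. What does it give for this saddle point?

A: There the step has a 50.2 kcal/mol barrier above the minimum at the reactant end of the path, in electronic energy at ωB97X-D/def2-SVP//B3LYP-D3(BJ)/def2-SVP in the gas phase. For the whole step the entry is a 36.4 kcal/mol reaction energy between the minima at the two ends of the path, in electronic energy at ωB97X-D/def2-SVP//B3LYP-D3(BJ)/def2-SVP in the gas phase.

B: And set against the level of the geometries?

A: Going from B3LYP-D3(BJ)/def2-SVP to ωB97X-D/def2-SVP//B3LYP-D3(BJ)/def2-SVP, in electronic energy in the gas phase, raises the barrier, counted from the minimum at the reactant end of the path, by 6.5 kcal/mol.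

B: Now ωB97X-D/6-311+G(d,p), with its other basis set.

A: This saddle point comes out with a 44.7 kcal/mol barrier above the minimum at the reactant end of the path, in electronic energy at ωB97X-D/6-311+G(d,p)//B3LYP-D3(BJ)/def2-SVP in the gas phase. The whole step comes out with a 27.7 kcal/mol reaction energy between the minima at the two ends of the path, in electronic energy at ωB97X-D/6-311+G(d,p)//B3LYP-D3(BJ)/def2-SVP in the gas phase. Going from B3LYP-D3(BJ)/def2-SVP to ωB97X-D/6-311+G(d,p)//B3LYP-D3(BJ)/def2-SVP, in electronic energy in the gas phase, moves the barrier, counted from the minimum at the reactant end of the path, by 1.0 kcal/mol: the two values count as about the same.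

B: That leaves ωB97M-V/def2-TZVP. What does it give?

A: On the same structures the step has a 40.9 kcal/mol barrier above the minimum at the reactant end of the path, in electronic energy at ωB97M-V/def2-TZVP//B3LYP-D3(BJ)/def2-SVP in the gas phase. The ends of the path are separated by a 23.2 kcal/mol reaction energy between the minima at the two ends of the path, in electronic energy at ωB97M-V/def2-TZVP//B3LYP-D3(BJ)/def2-SVP in the gas phase.

B: And the shift for this last one?

A: Going from B3LYP-D3(BJ)/def2-SVP to ωB97M-V/def2-TZVP//B3LYP-D3(BJ)/def2-SVP, in electronic energy in the gas phase, lowers the barrier, counted from the minimum at the reactant end of the path, by 2.8 kcal/mol.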